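The forecaster could see the two structures and the bonds that change, and it could see no energy, no length and no charge from the calculation. The reaction on the page is `COC(=O)[C:6]#[N+:5][S-:1].CC(C)(C)[C:3]#[CH:2]>>COC(=O)[c:6]1[n:5][s:1][c:3](C(C)(C)C)[cH:2]1`. As drawn, from left to right, this step is a 1,3-dipolar cycloaddition of a nitrile sulfide to an alkyne. Partner A is `COC(=O)[C:6]#[N+:5][S-:1]`, which bears S1, N5 and C6, and partner B is `[CH:2]#[C:3]C(C)(C)C`, which bears C2 and C3.

What can be read off these drawings? In partner A, C6 is triple-bonded to N5, which carries the formal positive charge, and N5 is bonded to S1, which carries the formal negative charge. C6 also bears the ester group. In partner B, C2 and C3 share a triple bond, with a hydrogen on C2 and the tert-butyl group on C3. The bonds C6-C2 and S1-C3 form. The product is a five-membered ring.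

What might one reason from the structures alone? The forecaster reasoned that two new sigma bonds gained for two pi bonds should make the step strongly exothermic. It expected an early transition state with both forming bonds still long.

How long should each forming bond be? The forecaster argued that the ester group should make C6 the electrophilic end of partner A. It reasoned that the terminal carbon C2 should be the nucleophilic end of partner B. The forecaster expected C6-C2 to be clearly the shorter forming bond at the transition state. It reasoned that S1-C3 should stay longer, with the larger sulfur atom at one end and the carbon bearing the tert-butyl group at the other.

How high should the barrier be? The forecaster reasoned that a reactive dipole should keep the barrier down. It reasoned that an alkyne partner and the tert-butyl group beside the forming sulfur-carbon bond should add to it.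

What lies between the two ends of the step in the calculation? The saddle point carries a single imaginary frequency of 318i cm-1, and the path runs in one stage.

Now the carbon-carbon contact. The optimised structure has a C6-C2 distance of 2.21 Å at the transition state, and the forecast of 2.20 Å for C6-C2 was 0.01 Å too short, which counts as a hit.

On the sulfur side, the same structure has an S1-C3 distance of 3.11 Å. The forecast of 2.65 Å for S1-C3 was 0.46 Å too short. For comparison, the completed ring has a C6-C2 distance of 1.43 Å at the product end of the path and an S1-C3 distance of 1.74 Å.

How far have the bonds come at the saddle point? Charges are IAO charges and bond orders are Wiberg bond orders in the IAO basis, at B3LYP-D3(BJ)/def2-SVP. The computed structure has a C6-C2 bond order of 0.25 at the transition state and an S1-C3 bond order of 0.15. Beside these stand a C6-N5 bond order of 2.13 and a C2-C3 bond order of 2.63. C6-C2 stands at 20% of its change in bond order, and S1-C3 stands at 13% of its change in bond order. On average the two forming bonds stand at 16% of their change in bond order, with a synchronicity of 0.77 at the transition state. The blind forecast that the transition state would be early holds: the transition state is early.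

Does charge pass between the partners on the way up? Partner A has taken up 0.04 e of charge at the transition state, and partner B has given up 0.04 e of charge at the transition state.

What does the climb cost, and what does the step give back? Unless something else is named, an energy here is an electronic energy at ωB97M-V/def2-TZVP on geometries from B3LYP-D3(BJ)/def2-SVP in the gas phase, and a barrier is counted from the separated molecules. Over the whole step the calculation arrives at a reaction energy in electronic energy between the separate, relaxed molecules of the two sides at ωB97M-V/def2-TZVP//B3LYP-D3(BJ)/def2-SVP in the gas phase that comes to -94.3 kcal/mol. For the saddle point, the energy can be split between the work done on each partner and their mutual attraction: the 10.4 kcal/mol of electronic energy to distort partner A, the 6.0 kcal/mol of electronic energy to distort partner B and the electronic interaction energy of -13.9 kcal/mol between them add up to the barrier of 2.5 kcal/mol in electronic energy above the separated molecules at B3LYP-D3(BJ)/def2-SVP in the gas phase.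

What does a surrounding continuum do to the climb? Going from the gas phase to the SMD (solvation model based on density) continuum model of toluene at B3LYP-D3(BJ)/def2-SVP, in electronic energy, raises the barrier, counted from the separated molecules, by 2.2 kcal/mol. Going from the gas phase to a conductor-like polarizable continuum model of acetonitrile at B3LYP-D3(BJ)/def2-SVP, in electronic energy, raises the barrier, counted from the separated molecules, by 1.8 kcal/mol. Going from the gas phase to the SMD (solvation model based on density) continuum model of acetonitrile at B3LYP-D3(BJ)/def2-SVP, in electronic energy, raises the barrier, counted from the separated molecules, by 2.7 kcal/mol.

That leaves the height of the barrier across the methods. With the saddle point and the minima on both sides kept as optimised at B3LYP-D3(BJ)/def2-SVP, the barrier in electronic energy above the separated molecules in the gas phase comes to 2.5 kcal/mol at B3LYP-D3(BJ)/def2-SVP, 6.0 kcal/mol at B3LYP-D3(BJ)/def2-TZVP, 2.2 kcal/mol at PBE0-D3(BJ)/def2-SVP, 5.2 kcal/mol at PBE0-D3(BJ)/def2-TZVP and 8.4 kcal/mol at ωB97M-V/def2-TZVP. The blind forecast of 12.0 kcal/mol for the barrier in electronic energy above the separated molecules at ωB97M-V/def2-TZVP//B3LYP-D3(BJ)/def2-SVP in the gas phase was 3.6 kcal/mol too high.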